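Five reacting atoms form the ring at the saddle point of `CC[C:6]#[N+:4][O-:8].COC[C:5]#[C:2]C>>CC[c:6]1[n:4][o:8][c:5](COC)[c:2]1C`: C6, N4 and O8 come from `CC[C:6]#[N+:4][O-:8]`, C5 and C2 from `C[C:2]#[C:5]COC`. What must a reader know before a barrier means anything? First, the bonds. Read off the structures, C6, the carbon with the ethyl group, forms a new bond to C2, the alkyne carbon with the methyl group, and O8 forms a new bond to C5, the alkyne carbon with the methoxymethyl group. The step drawn here, read from left to right, is a 1,3-dipolar cycloaddition of a nitrile oxide to an alkyne.

Second, where the structures come from. The saddle point and the minima on both sides were optimised at B3LYP-D3(BJ)/def2-SVP, and each other level here is a single point on those geometries. What does each of those levels make of the barrier? By how much does each differ from the reference, and in which direction? And what do the barriers and the reaction energies come to? One convention comes ahead of all energies: unless something else is named, barriers are counted from the separated molecules and given in electronic energy, in the gas phase, at B3LYP-D3(BJ)/def2-SVP.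

What does a change of functional do, with the basis set kept? With B3LYP-D3(BJ)/def2-SVP as the reference, PBE0-D3(BJ)/def2-SVP//B3LYP-D3(BJ)/def2-SVP moves the barrier, counted from the separated molecules, by no more than 0.6 kcal/mol, in electronic energy in the gas phase: the two values count as about the same. And a change of basis set, with that functional kept? With B3LYP-D3(BJ)/def2-SVP as the reference, PBE0-D3(BJ)/def2-TZVP//B3LYP-D3(BJ)/def2-SVP gives a barrier, counted from the separated molecules, that is 2.6 kcal/mol higher, in electronic energy in the gas phase. Now a further functional, on the basis set of the geometry's own level. With B3LYP-D3(BJ)/def2-SVP as the reference, ωB97X-D/def2-SVP//B3LYP-D3(BJ)/def2-SVP gives a barrier, counted from the separated molecules, that is 3.9 kcal/mol higher, in electronic energy in the gas phase. What of that functional with a third basis set? With B3LYP-D3(BJ)/def2-SVP as the reference, ωB97X-D/6-311+G(d,p)//B3LYP-D3(BJ)/def2-SVP gives a barrier, counted from the separated molecules, that is 5.0 kcal/mol higher, in electronic energy in the gas phase. One level remains to be asked. With B3LYP-D3(BJ)/def2-SVP as the reference, ωB97M-V/def2-TZVP//B3LYP-D3(BJ)/def2-SVP gives a barrier, counted from the separated molecules, that is 4.2 kcal/mol higher, in electronic energy in the gas phase.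

So what are the barriers themselves? The reference level has an 11.5 kcal/mol barrier above the separated molecules, in electronic energy at B3LYP-D3(BJ)/def2-SVP in the gas phase. Next comes a 12.1 kcal/mol barrier above the separated molecules, in electronic energy at PBE0-D3(BJ)/def2-SVP//B3LYP-D3(BJ)/def2-SVP in the gas phase. Then the step shows a 14.1 kcal/mol barrier above the separated molecules, in electronic energy at PBE0-D3(BJ)/def2-TZVP//B3LYP-D3(BJ)/def2-SVP in the gas phase. The list goes on with a 15.4 kcal/mol barrier above the separated molecules, in electronic energy at ωB97X-D/def2-SVP//B3LYP-D3(BJ)/def2-SVP in the gas phase. After that stands a 16.5 kcal/mol barrier above the separated molecules, in electronic energy at ωB97X-D/6-311+G(d,p)//B3LYP-D3(BJ)/def2-SVP in the gas phase. The last entry is a 15.7 kcal/mol barrier above the separated molecules, in electronic energy at ωB97M-V/def2-TZVP//B3LYP-D3(BJ)/def2-SVP in the gas phase.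

One question is still open: what separates the two ends of the step? In the same order, the calculation has a reaction energy of -80.6 kcal/mol between the separate, relaxed molecules of the two sides, in electronic energy at B3LYP-D3(BJ)/def2-SVP in the gas phase. Next stands a reaction energy of -87.9 kcal/mol between the separate, relaxed molecules of the two sides, in electronic energy at PBE0-D3(BJ)/def2-SVP//B3LYP-D3(BJ)/def2-SVP in the gas phase. Then comes a reaction energy of -82.6 kcal/mol between the separate, relaxed molecules of the two sides, in electronic energy at PBE0-D3(BJ)/def2-TZVP//B3LYP-D3(BJ)/def2-SVP in the gas phase. The step also shows a reaction energy of -86.6 kcal/mol between the separate, relaxed molecules of the two sides, in electronic energy at ωB97X-D/def2-SVP//B3LYP-D3(BJ)/def2-SVP in the gas phase. After that comes a reaction energy of -80.8 kcal/mol between the separate, relaxed molecules of the two sides, in electronic energy at ωB97X-D/6-311+G(d,p)//B3LYP-D3(BJ)/def2-SVP in the gas phase. The last entry is a reaction energy of -82.9 kcal/mol between the separate, relaxed molecules of the two sides, in electronic energy at ωB97M-V/def2-TZVP//B3LYP-D3(BJ)/def2-SVP in the gas phase.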